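Let us read the drawing before anything else. The reactant is `[H]/[N:1]=[C:5](\N)[CH2:6][CH2:3][CH2:7]C`. C5 carries two nitrogens: the imine nitrogen N1, which is double-bonded to it, and an amino group. On its third side C5 is bonded to the methylene carbon C6. C6 is bonded to the methylene carbon C3, and C3 is bonded to C7. C7 bears a methyl group and the hydrogen H7. Counting N1, C5, C6, C3, C7 and H7, we find six atoms that can close a ring. The products are `N[C:5]([NH2:1])=[CH2:6]` and `C[CH:7]=[CH2:3]`.

What has to happen is plain from the two sides of the arrow. N1-H7 forms. C7-H7 breaks. C3-C6 breaks, and the two fragments part there. C7-C3 rises to a double bond, C5-C6 rises to a double bond, and C5-N1 drops to a single bond.

Now the view from the structures alone. The forecaster reasoned that the hydrogen shift and the carbon-carbon cleavage are coupled through one cyclic array of electrons, so it expected a single passage with no intermediate. The forecaster thought the imine nitrogen a good hydrogen acceptor, so the bond to nitrogen should form easily. It reasoned that cutting an ordinary single bond between two methylene carbons is costly, so the cleavage would come only once the hydrogen is largely transferred. The forecaster judged the products to lie above the reactant, so the transition state should be late. The forecaster argued that the nitrogen acceptor and the amino group would soften the cost of the carbon-carbon cleavage but could not remove it, and the barrier should be set by that.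

We walk the path from the reactant end, and two conventions come in here. For the energies, unless something else is named, an energy here is an electronic energy at B3LYP-D3(BJ)/def2-SVP in the gas phase, and a barrier is counted from the minimum at the reactant end of the path. For the bonds, charges are IAO charges and bond orders are Wiberg bond orders in the IAO basis.

We stop where H7 sits between its two partners and ask where it stands relative to N1 and C7: at 26% of the stretch of the path in which the bonds change the electronic energy at B3LYP-D3(BJ)/def2-SVP in the gas phase is 32.3 kcal/mol above the minimum at the reactant end of the path, with N1-H7 at 1.66 Å (bond order 0.12), C7-H7 at 1.11 Å (0.81), C3-C6 at 1.88 Å (0.88).

Next we want the top of the profile. The calculation gives a 55.0 kcal/mol barrier in electronic energy above the minimum at the reactant end of the path at B3LYP-D3(BJ)/def2-SVP in the gas phase. On the same geometries it gives a 61.2 kcal/mol barrier in electronic energy above the minimum at the reactant end of the path at ωB97M-V/def2-TZVP//B3LYP-D3(BJ)/def2-SVP in the gas phase. On the height: the blind forecast of 52.0 kcal/mol for the barrier in electronic energy above the minimum at the reactant end of the path at B3LYP-D3(BJ)/def2-SVP in the gas phase came out 3.0 kcal/mol too low.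

Where along the path does that summit sit? The calculation says that the transition state lies at 51% of the stretch of the path in which the bonds change. On its position: the blind forecast that the transition state would be late holds: judged by how far the bond changes have come, the transition state is late.

Then the sequence of the three bonds that are made or broken. For the hydrogen, N1-H7 is half changed at 46% of the stretch of the path in which the bonds change, and C7-H7 is half changed at 45% of that stretch. For the carbon-carbon bond, C3-C6 is half changed at 51% of that stretch. On the sequence: the blind forecast that N1-H7 would change before C3-C6 along the path stays open: the calculation does not settle it. At the summit itself, at the transition state, C3-C6 is less advanced than N1-H7.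

On the shape of the path: the blind forecast that the path would run in one stage holds: along the path the bonds change in one stage.

Finally we go to the product end and look at the separation of the two fragments across C3-C6 and at H7 on its nitrogen: at 98% of the stretch of the path in which the bonds change the electronic energy at B3LYP-D3(BJ)/def2-SVP in the gas phase is 40.2 kcal/mol above the minimum at the reactant end of the path, with N1-H7 at 1.03 Å (bond order 0.87), C7-H7 at 2.12 Å (0.04), C3-C6 at 2.58 Å (0.07).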